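In `C[C:4]#[N+:3][CH2-:8].C[C:5]#[C:7]c1cccc(C(F)(F)F)c1>>C[C:4]1=[N:3][CH2:8][C:7](c2cccc(C(F)(F)F)c2)=[C:5]1C`, two bonds have to be made and none has to be broken: C4-C5 joins the nitrile carbon of the ylide to the methyl-bearing carbon of the alkyne, and C8-C7 joins the methylene end of the ylide to the aryl-bearing carbon of the alkyne. Left of the plus sign in that drawing stands a nitrile ylide, a chain of three atoms with opposite charges on neighbouring atoms. Its C4 carries a methyl group and is triply bonded to N3, which holds the positive charge. N3 is joined to C8, a methylene carbon with the negative charge. Right of the plus sign stands an internal alkyne, and neither of its carbons has a hydrogen. C5 carries a methyl group. C7 carries a phenyl ring with a trifluoromethyl group at the meta position. As the two new bonds close, C5-C7 drops to a double bond. The ylide brings three atoms to the new ring and the alkyne brings two, which gives a neutral ring of five atoms with one nitrogen. In that ring N3 is double-bonded to C4, and C8 is a methylene carbon between N3 and C7.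

The numbers of 30 reactions of our own computing, each, as drawn, a 1,3-dipolar cycloaddition of a nitrile ylide to an alkyne, stand together on a card (a summary in numbers, counted over reactions of one class) of this reaction's class; all of them pair a nitrile ylide with a disubstituted alkyne. Measured from the complex of the two partners, every barrier here is an electronic energy at ωB97M-V/def2-TZVP//B3LYP-D3(BJ)/def2-SVP in the gas phase. The barriers on the card centre on a median of 13.1 kcal/mol and, for eight of ten, stay between 10.8 kcal/mol and 16.2 kcal/mol. On its own members, one left out at a time, the card's estimate errs by 1.7 kcal/mol on the mean and stays within two kcal/mol for 70% of them. The card's estimate for this reaction, made without it, comes to 13.2 kcal/mol. This reaction's own calculation finds a barrier of 12.7 kcal/mol. Of the card's barriers eight in ten fill a range, and this one lies inside it. The estimate is 0.5 kcal/mol too high; this miss is smaller than the card's mean error, 1.7 kcal/mol. At the saddle point, for C4-C5 eight of ten of the card's reactions have 2.33 Å to 2.51 Å, the card estimates 2.45 Å, and the calculation gives 2.34 Å; for C8-C7 eight of ten of the card's reactions have 2.42 Å to 2.63 Å, the card estimates 2.49 Å, and the calculation gives 2.61 Å. Of the two forming bonds, estimate and calculation have the same one as the longer: C8-C7.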